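How high is the barrier of this step, and how much does that number depend on the level of theory?

Let us begin with the ring of atoms in which the bonds change: at the saddle point of `COc1ccc(/[C:4](C)=[S+:3]/[O-:6])cc1.FC(F)(F)[C:2]#[CH:9]>>COc1ccc([C@:4]2(C)[S:3][O:6][CH:9]=[C:2]2C(F)(F)F)cc1`, five reacting atoms form a ring, namely C4, S3, O6, C9 and C2. As drawn, from left to right, this step is a 1,3-dipolar cycloaddition of a sulfine (a thiocarbonyl oxide) to an alkyne.

Now read the two partners atom by atom. In `COc1ccc(/[C:4](C)=[S+:3]/[O-:6])cc1`, C4 carries a methyl group and a benzene ring with a methoxy group on it, and C4 is doubly bonded to S3. S3 bears the positive formal charge, and O6, attached to S3, bears the negative one. In `[CH:9]#[C:2]C(F)(F)F`, C2 carries the trifluoromethyl group, C9 carries a hydrogen, and a triple bond joins the two. Two bonds form, C4-C2 and O6-C9. C4-S3 drops to a single bond. C2-C9 is a double bond in the product, and the formal charges are gone from the drawing.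

The saddle point and the minima on both sides were optimised at B3LYP-D3(BJ)/def2-SVP. The other two levels, M06-2X/def2-TZVP and ωB97M-V/def2-TZVP, are single points on those geometries. That leaves three questions for us. What does going from the geometry's own level to each of the others do to the barrier? How high is the barrier at each level? And what reaction energy belongs to each?

Before we take any number, here is the convention: the level is B3LYP-D3(BJ)/def2-SVP in the gas phase and the energies are given in electronic energy, unless something else is named; a barrier is counted from the separated molecules.

Take the shifts in turn, beginning with the first single-point level. Here, going from B3LYP-D3(BJ)/def2-SVP to M06-2X/def2-TZVP//B3LYP-D3(BJ)/def2-SVP, in electronic energy in the gas phase, raises the barrier, counted from the separated molecules, by 11.8 kcal/mol. Turning to the second single-point level, going from B3LYP-D3(BJ)/def2-SVP to ωB97M-V/def2-TZVP//B3LYP-D3(BJ)/def2-SVP, in electronic energy in the gas phase, raises the barrier, counted from the separated molecules, by 10.5 kcal/mol.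

With the shifts in hand, we can write down the barriers themselves: keeping the structures of the saddle point and of the minima on both sides as B3LYP-D3(BJ)/def2-SVP gave them, the barrier in electronic energy above the separated molecules in the gas phase is 5.7 kcal/mol at B3LYP-D3(BJ)/def2-SVP, 17.5 kcal/mol at M06-2X/def2-TZVP and 16.2 kcal/mol at ωB97M-V/def2-TZVP.

Now for the last question, which compares the two sides of the reaction as relaxed molecules. At the geometry's own level, the calculation arrives at a -64.2 kcal/mol reaction energy in electronic energy between the separate, relaxed molecules of the two sides at B3LYP-D3(BJ)/def2-SVP in the gas phase. The first single point yields a -52.5 kcal/mol reaction energy in electronic energy between the separate, relaxed molecules of the two sides at M06-2X/def2-TZVP//B3LYP-D3(BJ)/def2-SVP in the gas phase. The second single point, in its turn, yields a -54.1 kcal/mol reaction energy in electronic energy between the separate, relaxed molecules of the two sides at ωB97M-V/def2-TZVP//B3LYP-D3(BJ)/def2-SVP in the gas phase.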